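A forecaster handed only a drawing would start by asking which atoms end up joined to which. The drawing is `[CH2:3]=[NH+:4][CH2-:1].CN(C)C(=O)C[C:2]#[CH:6]>>CN(C)C(=O)C[C:2]1=[CH:6][CH2:3][NH:4][CH2:1]1`. As drawn, from left to right, this step is a 1,3-dipolar cycloaddition of an azomethine ylide to an alkyne. Partner A is `[CH2:3]=[NH+:4][CH2-:1]`, which bears C1, C3 and N4, and partner B is `[CH:6]#[C:2]CC(=O)N(C)C`, which bears C2 and C6.

Partner A carries a formal positive charge on N4 and a formal negative charge on C1. Partner B has a terminal triple bond: C6 bears a hydrogen, and C2 bears a methylene that leads to the dimethylamide group. Two bonds form, C3-C6 and C1-C2. The product carries a five-membered ring that holds C1, N4 and C3 from partner A and C2 and C6 from partner B. C6-C2, drawn triple in partner B, is drawn double in the product. C3-N4, drawn double in partner A, is drawn single in the product.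

The forecaster reasoned that an unsubstituted ylide should be high-lying and very reactive. Partner B was expected to offer only an alkyl arm, with no strong polarization of the triple bond and no conjugating activation. The forecaster thought that the methylene should insulate the dimethylamide group, and that this group should have only a minor effect on the forming bonds. It reasoned that the step should release much energy, since a pi bond and the delocalized ylide would give way to two sigma bonds and a new ring. From this the forecaster concluded that the transition state should be early, with long forming bonds. It expected the terminal carbon C6 to be the more accessible and slightly the more electrophilic of the two alkyne carbons. The forecaster inferred that C3-C6 should be somewhat shorter at the transition state than C1-C2. The forecaster assumed that a barrier counted from the complex of the two partners should contain only residual organization and the electronic cost of distorting the ylide and bending the alkyne. It therefore expected a low barrier.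

Three questions stand open at this point: how long the forming bonds are at the saddle point, how far along the path the transition state lies, and how high the barrier is.

The optimised saddle point carries a single imaginary frequency of 286i cm-1. C3-C6 makes up 51% of the stretching of the two forming bonds in the imaginary mode, and C1-C2 makes up 49% of the stretching of the two forming bonds in the imaginary mode. Turning to the bond at the terminal carbon, the optimised structure has a C3-C6 distance of 2.52 Å at the transition state. The forecast of 2.22 Å for C3-C6 was 0.30 Å too short. The bond at the substituted carbon stands at a C1-C2 distance of 2.53 Å. The forecast of 2.38 Å for C1-C2 was 0.15 Å too short, which counts as a hit. As for the balance of the pair, C3-C6 at the transition state, 2.52 Å, and C1-C2, 2.53 Å, are about the same. The closed ring has a C3-C6 distance of 1.51 Å at the product end of the path and a C1-C2 distance of 1.52 Å.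

Lengths are one measure of the saddle point, and the electronic structure gives a second. By bond order is meant the Wiberg bond order in the IAO basis, by charge the IAO charge, at B3LYP-D3(BJ)/def2-SVP. The two new bonds stand at a C3-C6 bond order of 0.21 at the transition state and a C1-C2 bond order of 0.19. The bonds already present in the partners come to a C3-N4 bond order of 1.36, an N4-C1 bond order of 1.37 and a C6-C2 bond order of 2.65. On the end carbons of partner A, C3 has a charge of -0.40 e on C3 at the reactant end of the path and a charge of -0.31 e on C3 at the transition state. The same two points for C1 give a charge of -0.38 e on C1 at the reactant end of the path and a charge of -0.30 e on C1 at the transition state. C3-C6 has made 20% of its change in bond order, and C1-C2 has made 19% of its change in bond order. The two forming bonds have made 20% of their change in bond order on average. The blind forecast that the transition state would be early holds: the transition state is early. On the timing of the pair, at the transition state, C3-C6 and C1-C2 are about equally far along. Along the path C3-C6 and C1-C2 change together, and along the path the bonds change in one stage.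

Energies come next, and here the level is ωB97M-V/def2-TZVP//B3LYP-D3(BJ)/def2-SVP in the gas phase, energies are told in free energy (low modes after Grimme, 1 M) and a barrier is measured from the complex of the two partners, save where something else is named. The partners supply the frontier orbitals. Partner A has the HOMO of partner A at -4.3 eV at B3LYP-D3(BJ)/def2-SVP and the LUMO of partner A at 0.1 eV at B3LYP-D3(BJ)/def2-SVP. Partner B has the HOMO of partner B at -6.7 eV at B3LYP-D3(BJ)/def2-SVP and the LUMO of partner B at 0.3 eV at B3LYP-D3(BJ)/def2-SVP. The gap from the HOMO of partner A to the LUMO of partner B at B3LYP-D3(BJ)/def2-SVP, 4.7 eV, is smaller than the gap from the HOMO of partner B to the LUMO of partner A at B3LYP-D3(BJ)/def2-SVP, 6.8 eV. The cost of deforming the partners is the next item. The electronic distortion energy of partner A at B3LYP-D3(BJ)/def2-SVP in the gas phase, 4.2 kcal/mol, is smaller than that of partner B, 6.3 kcal/mol. Against these costs stands an electronic interaction energy of -13.3 kcal/mol between the two distorted partners at the transition state at B3LYP-D3(BJ)/def2-SVP in the gas phase. Across the step as a whole, the calculation has a reaction energy of -71.9 kcal/mol at ωB97M-V/def2-TZVP//B3LYP-D3(BJ)/def2-SVP in the gas phase, in free energy (low modes after Grimme, 1 M), between the minima at the two ends of the path.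

What remains is the height of the climb from the complex. The barrier in free energy (low modes after Grimme, 1 M) above the complex of the two partners in the gas phase, always with the saddle point and the minima on both sides as optimised at B3LYP-D3(BJ)/def2-SVP, comes to 11.0 kcal/mol at B3LYP-D3(BJ)/def2-SVP, 11.8 kcal/mol at B3LYP/6-31G(d), 10.0 kcal/mol at B3LYP-D3(BJ)/6-31G(d), 9.4 kcal/mol at PBE0-D3(BJ)/def2-SVP and 11.1 kcal/mol at ωB97M-V/def2-TZVP. The blind forecast of 11.0 kcal/mol for the barrier in free energy (low modes after Grimme, 1 M) above the complex of the two partners at ωB97M-V/def2-TZVP//B3LYP-D3(BJ)/def2-SVP in the gas phase was 0.1 kcal/mol too low, which counts as a hit.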